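`[RhH2+:4]<-1<-2(<-[P:1](C)(CCC[P:3]1(C)C)C)(<-[CH:5](=[CH2:6]2)CCN(c1c(Br)cccc1Br)C1=NCCN1)<-[OH]C`

Next to Rh4 sit a pair of hydrides and the terminal alkene C5-C6, held side-on, in this complex: `[RhH2+:4]<-1<-2(<-[P:1](C)(CCC[P:3]1(C)C)C)(<-[CH:5](=[CH2:6]2)CCN(c1c(Br)cccc1Br)C1=NCCN1)<-[OH]C>>[RhH+:4]<-1([C@@H:5](CCN(C2=NCCN2)c2c(Br)cccc2Br)[CH3:6])(<-[OH]C)<-[P:1](C)(CCC[P:3]1(C)C)C`. An arrow in the drawing shows a ligand atom that lends electrons to the metal, and arrows from neighbouring carbons stand for one side-on hold. The ligands on Rh4 at the start include bis(dimethylphosphino)propane and methanol; the chain on C5 runs through a pair of methylene groups to a nitrogen bearing a dibromophenyl ring and a cyclic amidine. The step is a hydride shift from a cationic rhodium dihydride to the end carbon of a bound alkene. C6-H4 forms, and Rh4-H4 and Rh4-C6 pass into an agostic contact. At the start the alkene is already lined up with the bond from Rh4 to H4. Both geometries and energies come from the neural network potential OrbMol v2. The system holds a single positive charge overall, and the counterion was left out. One arrangement of the ligands was computed. Only this one step of the cycle was calculated.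

A forecaster saw the structures, the kind of step and a remark on the starting form, and no number. It judged the metal centre electron-poor, with the alkene held only modestly, and concluded that the starting complex was not deeply stabilised and that little beyond a slip of H4 towards C6 was needed. Hydride transfer to the unhindered terminal carbon C6 seemed easy, with C5 keeping the metal as a secondary alkyl carbon. The side chain appeared to sit away from the metal, adding only mild strain and perhaps some contact with methanol, which led it to predict a low barrier. It then weighed the new carbon-hydrogen and metal-carbon bonds against the lost alkene donation and metal-hydrogen bond, and reasoned that an agostic contact from the new methyl group would partly fill the open site, leaving the step moderately downhill. It placed the saddle point fairly early, with the metal-hydrogen bond stretched only a little and H4 still firmly on the metal.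

OrbMol v2 approximates ωB97M-V/def2-TZVPD, and a small network taught at this level on similar steps corrected its electronic energies. Electronic energies hold no zero-point energy, while a hydrogen moves in this step. Barriers count from the starting form, as gas-phase electronic energy. The path crosses a saddle point 5.7 kcal/mol above the start. One starting conformer stands behind the barrier. On the barrier the forecaster named 7.0 kcal/mol, which is 1.3 kcal/mol too high. The step ends 1.4 kcal/mol above its start, which leaves 4.3 kcal/mol for the reverse step. The forecast of -6.0 kcal/mol for the end minus the start was 7.4 kcal/mol too low.

In the end form, C5 remains on Rh4 as an alkyl carbon and C6 is a methyl group. At the top Rh4-H4 reads 1.64 Å; it is 1.58 Å at the outset and 1.86 Å at the finish. For Rh4-H4 in the transition structure the forecast stood at 1.68 Å, 0.04 Å too long. At the top Rh4-C6 comes to 2.25 Å; it is 2.28 Å at the outset and 2.33 Å at the finish. Rh4-C5 is 2.15 Å at the top and 2.06 Å at the finish. At the outset C5-C6 is 1.37 Å, at the top 1.42 Å, at the finish 1.49 Å. Rh4-P3 moves from 2.37 Å at the outset to 2.32 Å at the top and to 2.24 Å at the finish, while Rh4-P1 moves from 2.27 Å through 2.32 Å at the top to 2.37 Å. The angle Rh4-H4-C6 reads about 90° at the top, against 69° at the outset and 97° at the finish. The saddle-point length of C6-H4 is left out, as the method fixes it less well. At the finish C6-H4 comes to 1.19 Å. At the end H4 and C6 are held by Rh4 in an agostic contact that is not drawn.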